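In `C/[N+:2]([CH2-:9])=[CH:5]/C.CO[CH:8]=[CH2:7]>>CO[C@H:8]1[C@H:5](C)[N:2](C)[CH2:9][CH2:7]1` two bonds have to be made, C5-C8 and C9-C7, and none has to be broken outright. The step drawn here, read from left to right, is a 1,3-dipolar cycloaddition of an azomethine ylide to an alkene. The dipole is `[CH2-:9]/[N+:2](C)=[CH:5]\C`: N2 carries a formal positive charge and a methyl group, is double-bonded to C5, and is singly bonded to C9, a methylene carbon with a formal negative charge. C5 bears a methyl group and one hydrogen. The alkene is methyl vinyl ether, `[CH2:7]=[CH:8]OC`, in which C8 bears the methoxy group and one hydrogen, and C7 is a terminal methylene carbon. On the product side stands the neutral pyrrolidine `CO[C@@H:8]1[CH2:7][CH2:9][N:2](C)[C@H:5]1C`, a saturated five-membered ring running N2, C5, C8, C7, C9. C5-N2 drops to a single bond, and C8-C7 drops to a single bond. C5 and C8 are stereocentres in the product, each drawn with a defined configuration. The two levels differ in how the energy is computed, not in the structures: the geometries are those of B3LYP-D3(BJ)/def2-SVP; a reaction energy is the difference between the separate, relaxed molecules of the two sides; the energies are electronic, in the gas phase. This step's reaction energy reads -57.2 kcal/mol at B3LYP/def2-SVP and -63.3 kcal/mol at B3LYP-D3(BJ)/def2-SVP; that is a shift of -6.1 kcal/mol. Among the 449 steps counted for this class, the median shift is -8.0 kcal/mol, with eight of ten between -9.3 kcal/mol and -6.5 kcal/mol; this step, one of those counted, lies over that span. For a further step of this class, the class's rule gives that step's reaction energy at B3LYP-D3(BJ)/def2-SVP as the one at B3LYP/def2-SVP less 8.0 kcal/mol, usually to within 1.5 kcal/mol (how far that span reaches from its median); what the margin covers is the shift's spread among the counted steps, not the error of either level. On this step: -57.2 kcal/mol less 8.0 kcal/mol gives -65.2 kcal/mol; at B3LYP-D3(BJ)/def2-SVP the calculation gives -63.3 kcal/mol, 1.9 kcal/mol away, outside the margin.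

How often such an estimate holds was counted on some computed cases of the class; for further cases it may hold less often.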